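`CO[C:1]1=[C:8](OC)[C@H:2]2CC[C@@H:5]1[C:7]2=[O:6]`

The bonds that have to be broken are C2-C7 and C5-C7, and the double bonds have to be rearranged around them; here is the reaction with its labels: `CO[C:1]1=[C:8](OC)[C@H:2]2CC[C@@H:5]1[C:7]2=[O:6]>>CO[C:1]1=[CH:5]CC[CH:2]=[C:8]1OC.[C-:7]#[O+:6]`. The step drawn here, read from left to right, is a cheletropic loss of carbon monoxide from a cyclic ketone to a diene.

The starting material is a bridged bicyclic ketone. Its six-membered carbon ring runs from C1 to C8, on to C2, through two methylene carbons to C5, and back to C1. C7 spans that ring as a one-carbon bridge between C2 and C5, and it carries O6 as the ketone oxygen. C2 and C5 are the bridgeheads; each bears one hydrogen and is drawn with a defined configuration. C1 and C8 share the one carbon-carbon double bond in the molecule, and each of them carries a methoxy group.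

C2-C7 and C5-C7 break in this step, and C7 and O6 leave as carbon monoxide, `[C-:7]#[O+:6]`. C7-O6 is drawn as a double bond in the ketone and as a triple bond in the product, with formal charges on C7 and O6. C2-C8 rises to a double bond, C1-C5 rises to a double bond, and C8-C1 drops to a single bond. The six-membered ring remains as the conjugated diene `CO[C:1]1=[CH:5]CC[CH:2]=[C:8]1OC`: C2 and C5 are now alkene carbons with one hydrogen each, and C1 and C8 keep their methoxy groups. The two methylene carbons still link C2 to C5.

Counted from the reactant at its lowest located minimum: electronic energies, gas phase, geometries from B3LYP-D3(BJ)/def2-SVP throughout. This step's barrier is 35.6 kcal/mol at M06-2X/def2-TZVP and 38.2 kcal/mol at ωB97M-V/def2-TZVP: it moves by +2.6 kcal/mol. In its class, 378 steps computed alike, the same change comes to +2.4 kcal/mol in the median and to between +2.0 kcal/mol and +2.7 kcal/mol in eight of ten: this step lies inside that span. What to allow for on a next step of this class computed alike: 0.4 kcal/mol around the barrier at M06-2X/def2-TZVP with the class's median added, as in eight of ten or more of these steps. On this step itself 35.6 kcal/mol with the median added gives 38.0 kcal/mol, 0.2 kcal/mol from the 38.2 kcal/mol at ωB97M-V/def2-TZVP: within that allowance.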